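`COC(=O)c1ccc([C:1]#[N+:9][CH-:8][C:3](C)=[CH2:5])cc1>>COC(=O)c1ccc([C:1]2=[N:9][CH:8]=[C:3](C)[CH2:5]2)cc1`

`C[C:3](=[CH2:5])[CH-:8][N+:9]#[C:1]c1ncco1>>C[C:3]1=[CH:8][N:9]=[C:1](c2ncco2)[CH2:5]1`

The two reactions drawn here belong to one class: read from left to right, each is a 1,5-electrocyclisation of a C-vinyl nitrile ylide.

Same in both: a five-atom chain, C1, N9, C8, C3, C5. C1 is triple-bonded to N9, N9 singly bonded to C8, C8 singly bonded to C3, and C3 double-bonded to the methylene end, C5. C3 also carries a methyl group. Formal charges, as drawn: plus on N9, minus on C8, which has one hydrogen.

The 4-(methoxycarbonyl)phenyl member and the oxazol-2-yl member do the same thing to this chain. C1-C5 forms and joins its two ends. No bond breaks as drawn, and no hydrogen moves. C3-C5 drops to a single bond, and C8-C3 rises to a double bond.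

The one group that differs sits on C1, directly on an atom of the new bond. In the 4-(methoxycarbonyl)phenyl member it is a benzene ring joined to C1, with a methyl ester group para to that link. In the oxazol-2-yl member it is a five-membered ring with one oxygen and one nitrogen, joined to C1 through the ring carbon between those two atoms.

Each product is a neutral five-membered ring of one nitrogen and four carbons. Going round it: C1, N9, C8, C3, C5, with C1 and N9 joined by a double bond and C5 as the ring's methylene.

No structure is optimised anew for the other kind of energy: geometries and harmonic frequencies are those of B3LYP-D3(BJ)/def2-SVP; two barriers that lie 1.0 kcal/mol or less apart count as too close to call; both members' barriers are counted from the reactant at its lowest located minimum; the level and the medium stay the same throughout: B3LYP-D3(BJ)/def2-SVP, in the gas phase; zero-point-corrected means that the zero-point energy of the harmonic vibrations is added to the electronic energy.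

The 4-(methoxycarbonyl)phenyl member comes to a barrier of 12.6 kcal/mol in electronic energy, the oxazol-2-yl member to one of 14.6 kcal/mol: the two lie 2.0 kcal/mol apart, and the 4-(methoxycarbonyl)phenyl member has the lower barrier.

In the zero-point-corrected energy the calculation gives 12.2 kcal/mol for the 4-(methoxycarbonyl)phenyl member and 14.1 kcal/mol for the oxazol-2-yl member; between the two lies a gap of 1.9 kcal/mol, the 4-(methoxycarbonyl)phenyl member being the lower.

Between electronic energy and the zero-point-corrected energy the two barriers move by -0.4 kcal/mol (the 4-(methoxycarbonyl)phenyl member) and -0.5 kcal/mol (the oxazol-2-yl member); the oxazol-2-yl member's barrier less the 4-(methoxycarbonyl)phenyl member's makes a gap of +2.0 kcal/mol before the change and of +1.9 kcal/mol after, a move of 0.1 kcal/mol.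

Taking the counted pairs of the class together, 112 pairs of 98 reactions, by size, the median move is 0.4 kcal/mol for a barrier and 0.1 kcal/mol for a gap, and eight gaps of ten move by 0.3 kcal/mol or less; among the 57 pairs with a called gap in electronic energy the order is the same in the zero-point-corrected energy for 54, the other way round for none and too close to call for 3; this pair is one of those counted.

For a further pair of this class, the gap in the zero-point-corrected energy is estimated as the gap in electronic energy, plus or minus 0.3 kcal/mol in eight cases of ten; a barrier by itself moves by 0.4 kcal/mol in the median, at least twice as far as a gap (0.1 kcal/mol); these numbers are on the change of the kind of energy alone, not on how true the harmonic treatment is.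

With 0.1 kcal/mol, the move of this pair's gap lies within the 0.3 kcal/mol that eight of ten keep; the pair's order holds: the 4-(methoxycarbonyl)phenyl member has the lower barrier in electronic energy and in the zero-point-corrected energy.

How often such an estimate holds was counted on some computed cases of the class; for further cases it may hold less often.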